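`Cl[C:6]#[N+:2][N-:8]c1ccccc1.c1cc([C:9]#[CH:7])ccn1>>Cl[c:6]1[n:2][n:8](-c2ccccc2)[cH:7][c:9]1-c1ccncc1`

`Cl[C:6]#[N+:2][N-:8]c1ccccc1.COC(OC)[C:9]#[CH:7]>>COC(OC)[c:9]1[c:6](Cl)[n:2][n:8](-c2ccccc2)[cH:7]1`

The two reactions drawn here belong to one class: read from left to right, each is a 1,3-dipolar cycloaddition of a nitrile imine to an alkyne.

In the 4-pyridyl member and the dimethoxymethyl member alike, the nitrile imine is the same molecule. Its chain runs from C6, which bears chlorine, through N2, with a formal positive charge, to N8, which has a formal negative charge and bears a phenyl group; C6-N2 is drawn as a triple bond. The partner in each member is a terminal alkyne, with hydrogen on C7 and the varied group on C9, and C9-C7 is also drawn as a triple bond. Two bonds form in each reaction: C6-C9 and N8-C7. No bond breaks in the drawing. C6-N2 drops to a double bond, and C9-C7 drops to a double bond. The one group that differs is bonded directly to C9, an atom that gains a bond. In the 4-pyridyl member it is a pyridine ring, joined to C9 through the ring carbon opposite the ring nitrogen. In the dimethoxymethyl member it is a single carbon carrying one hydrogen and two methoxy groups. Each product holds a five-membered pyrazole ring, running through C6, N2, N8, C7 and C9 in that sequence. Chlorine remains on C6, phenyl on N8 and hydrogen on C7, and the varied group on C9 stands beside the chlorine-bearing carbon.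

The numbers compared are electronic energies in the gas phase; two barriers that lie 1.0 kcal/mol or less apart count as too close to call; the zero of both barriers is the separated molecules; the energies at both levels rest on the geometries optimised at B3LYP-D3(BJ)/def2-SVP. The 4-pyridyl member comes to a barrier of 6.8 kcal/mol at M06-2X/def2-TZVP, the dimethoxymethyl member to one of 5.0 kcal/mol; the gap is 1.8 kcal/mol, and the lower barrier is the dimethoxymethyl member's. At ωB97M-V/def2-TZVP one finds a barrier of 4.8 kcal/mol for the 4-pyridyl member and of 3.6 kcal/mol for the dimethoxymethyl member; the dimethoxymethyl member's is the lower by 1.2 kcal/mol. With the change of level the 4-pyridyl member's barrier moves by -2.0 kcal/mol and the dimethoxymethyl member's by -1.4 kcal/mol; with its sign, as the dimethoxymethyl member's barrier less the 4-pyridyl member's, the gap reads -1.8 kcal/mol and then -1.2 kcal/mol: a move of 0.6 kcal/mol. Over 97 counted pairs, made of 120 reactions of this class, a gap moves by 0.2 kcal/mol in the median where a barrier moves by 1.6 kcal/mol (sizes alone), and by 0.6 kcal/mol or less in eight pairs of ten; where the gap is called at M06-2X/def2-TZVP, in 60 pairs, the order holds at ωB97M-V/def2-TZVP in 56, turns in none and is too close to call in 4; this pair is one of those counted. If a further pair of this class is in question, the gap at ωB97M-V/def2-TZVP is usually found within 0.6 kcal/mol of the gap at M06-2X/def2-TZVP; a barrier by itself moves by 1.6 kcal/mol in the median, at least twice as far as a gap (0.2 kcal/mol); what is counted is what the change of level does to a pair's gap, not the error of either level. This pair's own move of the gap, 0.6 kcal/mol, lies within the 0.6 kcal/mol that covers eight cases of ten; and the order stands: the lower barrier is the dimethoxymethyl member's at M06-2X/def2-TZVP and at ωB97M-V/def2-TZVP.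

How often such an estimate holds was counted on some computed cases of the class; for further cases it may hold less often.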